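In `C[S:6](C)=O`, the sulfur atom S6 carries two methyl groups and one oxygen atom. In `Clc1ccc([C:7](=[O:9])[O:4][OH:3])cc1`, a chain of two oxygen atoms joins H3 to the carbonyl carbon C7: O3 bears H3, and O4 links O3 to C7. C7 also bears the carbonyl oxygen O9 and a benzene ring, and that ring has a chlorine atom para to C7. The whole change as drawn is `C[S:6](C)=O.Clc1ccc([C:7](=[O:9])[O:4][OH:3])cc1>>C[S:6](C)(=O)=[O:3].Clc1ccc([C:7]([OH:9])=[O:4])cc1`. As drawn, from left to right, this step is an oxidation of a sulfoxide to a sulfone by a peracid.

Comparing the two sides of the arrow, two bonds form and two break. S6-O3 forms, which gives S6 a second oxygen atom, and H3-O9 forms, which moves the hydrogen atom onto the carbonyl oxygen of the peracid. O3-H3 breaks and O3-O4 breaks, which leaves O3 on sulfur alone. In the acid on the right, O4-C7 rises to a double bond and C7-O9 drops to a single bond.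

For the path that links the two sides, the level is B3LYP-D3(BJ)/def2-SVP in the gas phase and the energies are given in electronic energy, unless something else is named; a barrier is counted from the complex of the two partners. Bond orders are Wiberg bond orders in the IAO basis. The atoms to look at are S6 and O3, the pair that has to join, and O4, the partner that O3 has to leave. 2% into the stretch of the path in which the bonds change, the electronic energy at B3LYP-D3(BJ)/def2-SVP in the gas phase stands at 6.2 kcal/mol above the complex of the two partners; S6-O3 is 2.44 Å long (bond order 0.08), H3-O9 is 1.74 Å long (0.10), O3-H3 is 0.99 Å long (0.74), O3-O4 is 1.46 Å long (0.90).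

Where does the transition state lie? The transition state lies at 40% of the stretch of the path in which the bonds change. How high does it stand? The calculation finds a barrier of 12.4 kcal/mol in electronic energy above the complex of the two partners at B3LYP-D3(BJ)/def2-SVP in the gas phase. Beside it stands a barrier of 20.5 kcal/mol in electronic energy above the complex of the two partners at ωB97M-V/def2-TZVP//B3LYP-D3(BJ)/def2-SVP in the gas phase. How far have the bonds moved by then? The four forming and breaking bonds have made 24% of their change in bond order at the transition state, on average: by that measure (under 40% early, over 60% late) it is early; where it lies on the way, in per cent of the stretch, is another measure. Which has come further there, S6-O3 or O3-O4? O3-O4 is further along than S6-O3 at the transition state. And how does O3-H3 compare with S6-O3? At the transition state, O3-H3 is less advanced than S6-O3.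

The path has a single stage. Do the bonds change together or one after the other? Along the path O3-O4 changes before S6-O3, and along the path S6-O3 changes before H3-O9. Along the path H3-O9 and O3-H3 change together. Where is each of these changes half done? O3-O4 is half changed at 43% of the stretch of the path in which the bonds change, and S6-O3 is half changed at 61% of that stretch. H3-O9 is half changed at 87% of that stretch, and O3-H3 is half changed at 88% of that stretch.

The next atom to look at is H3, which sits on O3 in the peracid and on O9 in the acid. 78% into the stretch of the path in which the bonds change, the electronic energy at B3LYP-D3(BJ)/def2-SVP in the gas phase stands at 2.1 kcal/mol above the complex of the two partners; S6-O3 is 1.78 Å long (bond order 0.72), H3-O9 is 1.52 Å long (0.26), O3-H3 is 1.10 Å long (0.59), O3-O4 is 2.14 Å long (0.15). At 78% of that stretch the path is not yet at its end: the energy there lies 69.9 kcal/mol above the minimum at the product end of the path. The path has a -67.8 kcal/mol reaction energy in electronic energy between the minima at the two ends of the path at B3LYP-D3(BJ)/def2-SVP in the gas phase. The def2-SVP basis is too small for the bonds of oxidised sulfur. With the geometries unchanged, a better level, ωB97M-V/def2-TZVP, gives this step a reaction energy of -82.1 kcal/mol.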